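On seeing the two structures, the forecaster thought of a ring closure in which both new bonds are made in the same step. The drawn structures say this much: partner A is `C[Si](C)(C)[N:6]=[N+:1]=[N-:5]`, which bears N1, N5 and N6, and partner B is `[CH:3]#[C:4]Br`, which bears C3 and C4. N6 carries the trimethylsilyl group and N5 is the free end of the chain of three nitrogens. C4 carries the bromine and C3 carries the hydrogen. N6-C4 forms and N5-C3 forms, and the product `C[Si](C)(C)n1nncc1Br` is a ring of five atoms in which the bromine stands next to the silylated nitrogen.

For the height of the climb, the forecaster reasoned that additions of this kind without a catalyst should be slow by nature. It thought that the bromine would pull the orbital energies of the triple bond down and polarise it, which should help somewhat. The silyl group was thought to push electrons toward nitrogen, and that was expected to take a little off the barrier. The forecaster argued that the silyl group and the bromine would come close to each other in this orientation, so the barrier should go back up again.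

For the geometry, the forecaster expected two unequal forming bonds. It mistook the free end of the nitrogen chain for the best nucleophile, which in an azide is the substituted nitrogen, and reasoned that the carbon with the hydrogen should be the easier one to reach. The bond between the free end and that carbon was therefore expected to be the shorter one at the saddle point. The other contact was expected to trail, since the forecaster pictured the silyl group and the bromine facing each other across it. By the same mistake, the forecaster thought the substituted nitrogen would also be the poorer nucleophile, when it is the better one. As for the place of the saddle point on the path, the forecaster judged that it would lie in the middle.

Now to the optimised saddle point, where the reacting atoms form a ring of five atoms. On the silicon and bromine side it has N6-C4 at 2.16 Å at the transition state. The forecast of 2.35 Å for N6-C4 was 0.19 Å too long. The partner bond on the open side of the ring comes out as N5-C3 at 2.18 Å. For this second distance, the forecast of 2.20 Å for N5-C3 was 0.02 Å too long, which counts as a hit. Set side by side, N6-C4 at the transition state, 2.16 Å, and N5-C3, 2.18 Å, are about the same.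

Distances are one way of asking how much bonding is there; bond orders are another. A word on definitions: the bond orders are of Wiberg's kind, in the IAO basis and the charges are IAO charges, at B3LYP-D3(BJ)/def2-SVP. By that count, the bond order of N6-C4 at the transition state, 0.30, and that of N5-C3, 0.31, are about the same. Within the two partners, the calculation shows a C4-C3 bond order of 2.52 at the transition state for the former triple bond, and along the nitrogen chain an N6-N1 bond order of 1.52 and an N1-N5 bond order of 2.10. Followed along the path, along the path N6-C4 and N5-C3 change together. The vibration that carries the system over the top is a single imaginary frequency of 477i cm-1. Against the finished triazole, on average the two forming bonds stand at 23% of their change in bond order at the transition state. Regarding where the saddle point lies, the blind forecast that the transition state would be central does not hold: this is an early transition state.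

That leaves the energy. The convention is this: barriers are counted from the complex of the two partners; unless something else is named they are given in electronic energy, in the gas phase, at ωB97M-V/def2-TZVP//B3LYP-D3(BJ)/def2-SVP. The ring closure ends with a reaction energy in electronic energy between the minima at the two ends of the path at ωB97M-V/def2-TZVP//B3LYP-D3(BJ)/def2-SVP in the gas phase that comes to -67.3 kcal/mol. To get there, the pair has to pass a barrier in electronic energy above the complex of the two partners at ωB97M-V/def2-TZVP//B3LYP-D3(BJ)/def2-SVP in the gas phase that comes to 25.2 kcal/mol. On that height, the blind forecast of 23.0 kcal/mol for the barrier in electronic energy above the complex of the two partners at ωB97M-V/def2-TZVP//B3LYP-D3(BJ)/def2-SVP in the gas phase was 2.2 kcal/mol too low.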